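Let us put the step on the board: `COC[C:3]1=[CH:2][C@H:10]2[CH2:4][CH2:7][C@@H:8]1[C:11](C#N)=[C:6]2C#N>>COC[c:3]1[cH:2][cH:10][c:6](C#N)[c:11](C#N)[cH:8]1.[CH2:4]=[CH2:7]`. We read the groups around the reacting atoms. C10 and C8 are the bridgeheads, and each is bonded to one methylene, C4 and C7, which are bonded to one another. Cyano groups sit on C6 and C11, and these carbons are bonded to C10 and C8. The methoxymethyl group sits on C3, which is also bonded to C8. The bonds C10-C4 and C8-C7 must break, and C4-C7 rises to a double bond.

As drawn, from left to right, this step is a retro-Diels-Alder loss of an alkene from a bicyclooctadiene to an arene.

From these structures, we would expect a clearly downhill step. The forecaster reasoned that a rigid cage would become a flat ring and a free small alkene. It argued that exchanging two sigma bonds for two pi bonds should limit the energy released. For the climb, the forecaster expected partial rupture of two sigma bonds. The saddle point should already have some stabilisation from the new ring, so the barrier should lie below the strength of a normal carbon-carbon bond. The forecaster thought the cyano groups would make the cleavage easier than in the unsubstituted parent.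

Before we write any energy on the board, we fix our convention: energies are given in electronic energy at ωB97M-V/def2-TZVP//B3LYP-D3(BJ)/def2-SVP in the gas phase, unless something else is named, and a barrier is counted from the reactant at its lowest located minimum. The climb to the saddle point comes out as a barrier of 37.2 kcal/mol in electronic energy above the reactant at its lowest located minimum at ωB97M-V/def2-TZVP//B3LYP-D3(BJ)/def2-SVP in the gas phase. The blind forecast of 36.0 kcal/mol for the barrier in electronic energy above the reactant at its lowest located minimum at ωB97M-V/def2-TZVP//B3LYP-D3(BJ)/def2-SVP in the gas phase was 1.2 kcal/mol too low, which counts as a hit.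

Now we bring in the vibrations. Zero-point energy comes first, giving a barrier of 34.3 kcal/mol in electronic energy with zero-point energy above the reactant at its lowest located minimum at ωB97M-V/def2-TZVP//B3LYP-D3(BJ)/def2-SVP in the gas phase. Next on the board we write a barrier of 34.6 kcal/mol in enthalpy above the reactant at its lowest located minimum at ωB97M-V/def2-TZVP//B3LYP-D3(BJ)/def2-SVP in the gas phase. The free energy then gives a barrier of 33.9 kcal/mol in free energy (harmonic, 1 atm) above the reactant at its lowest located minimum at ωB97M-V/def2-TZVP//B3LYP-D3(BJ)/def2-SVP in the gas phase.

The treatment of low modes after Grimme gives each vibration an entropy between that of a harmonic oscillator and that of a free rotor, closer to the rotor the softer the vibration, while zero-point energy and enthalpy stay harmonic. With that treatment we have a barrier of 33.9 kcal/mol in free energy (low modes after Grimme, 1 atm) above the reactant at its lowest located minimum at ωB97M-V/def2-TZVP//B3LYP-D3(BJ)/def2-SVP in the gas phase. Changing the standard state, we write a barrier of 33.9 kcal/mol in free energy (harmonic, 1 M) above the reactant at its lowest located minimum at ωB97M-V/def2-TZVP//B3LYP-D3(BJ)/def2-SVP in the gas phase and a barrier of 33.9 kcal/mol in free energy (low modes after Grimme, 1 M) above the reactant at its lowest located minimum at ωB97M-V/def2-TZVP//B3LYP-D3(BJ)/def2-SVP in the gas phase.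

Where does the count begin? The path has a starting point of its own, and there we have a barrier of 37.2 kcal/mol in electronic energy above the minimum at the reactant end of the path at ωB97M-V/def2-TZVP//B3LYP-D3(BJ)/def2-SVP in the gas phase.

Where does the step lead? The calculation gives a reaction energy in electronic energy between the minima at the two ends of the path at B3LYP-D3(BJ)/def2-SVP in the gas phase that comes to 0.8 kcal/mol. We then have a reaction energy in electronic energy between the minima at the two ends of the path at ωB97M-V/def2-TZVP//B3LYP-D3(BJ)/def2-SVP in the gas phase that comes to 4.3 kcal/mol. We also have a reaction energy in electronic energy between the separate, relaxed molecules of the two sides at ωB97M-V/def2-TZVP//B3LYP-D3(BJ)/def2-SVP in the gas phase that comes to 7.6 kcal/mol. The blind forecast of -14.0 kcal/mol for the reaction energy in electronic energy between the separate, relaxed molecules of the two sides at ωB97M-V/def2-TZVP//B3LYP-D3(BJ)/def2-SVP in the gas phase was 21.6 kcal/mol too low.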